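Let us put the step on the board: `Clc1ccc(-c2cn[c:9]([N:8]=[N+:3]=[N-:1])[n:7]c2)cc1>>Clc1ccc(-c2cn[c:9]3[n:8][n:3][n:1][n:7]3c2)cc1`.

Start on the left. A six-membered ring holds two nitrogens, and C9 sits between them, with N7 as one of its two ring neighbours. The ring carbon across from C9 carries a chlorophenyl group, and that group is drawn identically on both sides of the arrow. C9 also carries the azide group, a chain of three nitrogens: N8 is attached to C9, N3 is the middle atom with the formal positive charge, and N1 is the end atom with the formal negative charge. So the end of the chain and the ring nitrogen N7 both lie within reach of C9 through the bonds as drawn.

Now the right side. N7-N1 is the new bond, so a ring closes through C9, N8, N3 and N1, and N7 then stands in both rings. The product as drawn has a five-membered ring fused to the six-membered ring, and neither formal charge remains.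

The step drawn here, read from left to right, is an azide-tetrazole ring closure.

The saddle point and the minima on both sides are optimised at B3LYP-D3(BJ)/def2-SVP, and every other level on our board is a single point on those geometries. The level is B3LYP-D3(BJ)/def2-SVP in the gas phase and the energies are given in electronic energy, unless something else is named; a barrier is counted from the reactant at its lowest located minimum.

Two questions stand open. What does each change of level do to the barrier of this ring closure? And what separates the two sides of the arrow at each level?

We keep the functional and change the basis set. In electronic energy in the gas phase, the change from B3LYP-D3(BJ)/def2-SVP to B3LYP-D3(BJ)/6-31G(d)//B3LYP-D3(BJ)/def2-SVP lowers the barrier, counted from the reactant at its lowest located minimum, by 2.9 kcal/mol.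

The next level pairs that basis set with another functional. In electronic energy in the gas phase, the change from B3LYP-D3(BJ)/def2-SVP to M06-2X/6-31G(d)//B3LYP-D3(BJ)/def2-SVP moves the barrier, counted from the reactant at its lowest located minimum, by 0.4 kcal/mol, which counts as about the same.

Now for the barriers, in the same sequence, with the geometry's own level at the head of the column. The calculation starts us with a barrier of 25.0 kcal/mol in electronic energy above the reactant at its lowest located minimum at B3LYP-D3(BJ)/def2-SVP in the gas phase. Beneath it we write a barrier of 22.1 kcal/mol in electronic energy above the reactant at its lowest located minimum at B3LYP-D3(BJ)/6-31G(d)//B3LYP-D3(BJ)/def2-SVP in the gas phase. The third line holds a barrier of 25.4 kcal/mol in electronic energy above the reactant at its lowest located minimum at M06-2X/6-31G(d)//B3LYP-D3(BJ)/def2-SVP in the gas phase. To close the column, we add a barrier of 26.0 kcal/mol in electronic energy above the reactant at its lowest located minimum at ωB97X-D/def2-TZVP//B3LYP-D3(BJ)/def2-SVP in the gas phase.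

Then we turn to the two ends of the step, the open azide and the closed ring. A second column begins with a reaction energy in electronic energy between the separate, relaxed molecules of the two sides at B3LYP-D3(BJ)/def2-SVP in the gas phase that comes to 6.4 kcal/mol. Under it goes a reaction energy in electronic energy between the separate, relaxed molecules of the two sides at B3LYP-D3(BJ)/6-31G(d)//B3LYP-D3(BJ)/def2-SVP in the gas phase that comes to 3.2 kcal/mol. The third line carries a reaction energy in electronic energy between the separate, relaxed molecules of the two sides at M06-2X/6-31G(d)//B3LYP-D3(BJ)/def2-SVP in the gas phase that comes to 0.7 kcal/mol. The column ends with a reaction energy in electronic energy between the separate, relaxed molecules of the two sides at ωB97X-D/def2-TZVP//B3LYP-D3(BJ)/def2-SVP in the gas phase that comes to 2.4 kcal/mol.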